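In `C=[C:5](C[C:6](C)=[C:2](N)N)[O:1]C>>C=[C:5]1C[C@@:6]1(C)[C:2](N)(N)[O:1]C` the bonds to be made and broken lie among four labelled atoms: C5, C6, C2 and O1. Sorted by what happens to the bonds, this step stands with steps that start from one molecule, from a public data set, recomputed at one level, in which likewise a carbon-carbon bond forms, a carbon-oxygen bond forms, a carbon-oxygen bond breaks and a carbon-carbon double bond becomes a single bond. In the steps of one class the same bonds change and the same ones share an atom; the members have at most 10 non-hydrogen atoms. Two bonds form here, C5-C6 and C2-O1, and one breaks, C5-O1, while C2-C6 drops to a single bond. The reactant is one open-chain molecule with two carbon-carbon double bonds, joined through a linking methylene carbon. One of these double bonds belongs to an enol ether: C5 carries a terminal methylene by its double bond, the methoxy oxygen O1 and the linking methylene. The other double bond joins C6 to C2. C6 carries a methyl group and the linking methylene, and C2 carries two amino groups. C5 and C6 are both attached to the linking methylene, one atom apart in the chain. At the saddle point the reacting atoms C5, C6, C2 and O1 form a ring of four atoms. The product holds a new three-membered ring made of C5, C6 and the linking methylene. C5 is now a ring carbon with an exocyclic methylene and no oxygen. C6 is a ring carbon bearing C2 and the methyl group, and it is drawn as a stereocentre with one configuration. C2 is now a saturated carbon bearing two amino groups and the methoxy group through O1. B3LYP-D3(BJ)/def2-SVP, gas phase, for energies, geometries and harmonic frequencies alike; in this class one molecule passes through the saddle point, and both barriers count from the minimum at the reactant end of the path. To the electronic barrier is added the change in zero-point energy, the energy that a molecule's vibrations keep even at absolute zero. This step's barrier is 65.1 kcal/mol in electronic energy and 62.3 kcal/mol with zero-point energy: a correction of -2.8 kcal/mol. 120 steps of the class are counted: their median correction is -2.5 kcal/mol, and four of five run from -3.4 kcal/mol to -1.7 kcal/mol; this step's correction lies inside that range. With 2.5 kcal/mol taken off, the electronic barrier met the barrier with zero-point energy within 0.9 kcal/mol in at least four of five counted steps; the same serves for a further step of the class. What the median correction gives here, 62.6 kcal/mol, misses the computed 62.3 kcal/mol by 0.3 kcal/mol: inside the margin.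

How often such an estimate holds was counted on some computed cases of the class; for further cases it may hold less often.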